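When the azide crosses from one end of this allyl chain to the other, which carbon-nitrogen bond moves first, the old one or the new one?

We put the step on the board: `FC(F)(F)c1cccc(/[CH:1]=[CH:7]\[CH2:9][N:6]=[N+:8]=[N-:5])c1>>FC(F)(F)c1cccc([C@H:1]([N:5]=[N+:8]=[N-:6])[CH:7]=[CH2:9])c1`. As drawn, from left to right, this step is a [3,3]-sigmatropic shift of an allylic azide (Winstein rearrangement).

Let us read the drawing atom by atom. In the reactant, N6 of the azide is bonded to the methylene carbon C9, and N5 is the terminal nitrogen, with no bond to carbon. At the other end of the chain stands C1, which carries one hydrogen and the aryl ring, and that ring bears the trifluoromethyl group in the meta position. So N5-C1 forms and N6-C9 breaks. In the chain, C9-C7 rises to a double bond and C7-C1 drops to a single bond. The product has N5 on C1, N6 as the new terminal nitrogen, and a vinyl group on C1.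

That leaves several open questions. How long are the two carbon-nitrogen bonds at the saddle point? Has each come equally far? Does anything lie between the two ends of the path? How high is the climb, and where does it end?

For the numbers on bonds, by bond order is meant the Wiberg bond order in the IAO basis, by charge the IAO charge, at B3LYP-D3(BJ)/def2-SVP.

The calculation locates a saddle point with a single imaginary frequency of 297i cm-1. Its two carbon-nitrogen contacts stand at 2.15 Å for N5-C1 and 2.17 Å for N6-C9 at the transition state. Their orders are a bond order of 0.33 for N5-C1 and a bond order of 0.32 for N6-C9. How far has each one travelled? N5-C1 has covered 35% of the way to its product bond order, while N6-C9 has covered 67% of the way to its product bond order. That brings us to our opening question. Along the path N6-C9 changes before N5-C1.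

What about the other bonds at this point? The chain has a bond order of 1.51 for C9-C7 at the transition state and a bond order of 1.40 for C7-C1, and the azide has a bond order of 1.89 for N5-N8 and a bond order of 1.93 for N8-N6.

Now we look at the two atoms of the new bond. The reactant has N5 with a charge of -0.19 e at the reactant end of the path and C1 with a charge of -0.14 e. The saddle point has N5 with a charge of -0.32 e at the transition state and C1 with a charge of -0.04 e.

Is there a pause on the way? Along the path the bonds change in one stage. And where between the two ends do we stand? The two forming and breaking bonds have made 51% of their change in bond order on average at the transition state, and the saddle point is central.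

Now for the height of the climb: unless something else is named, an energy here is an enthalpy at B3LYP-D3(BJ)/def2-TZVP on geometries from B3LYP-D3(BJ)/def2-SVP in the gas phase and a barrier is counted from the minimum at the reactant end of the path. The climb to this saddle point comes out as a 22.2 kcal/mol barrier above the minimum at the reactant end of the path, in enthalpy at B3LYP-D3(BJ)/def2-TZVP//B3LYP-D3(BJ)/def2-SVP in the gas phase. The step closes with a reaction energy of 3.0 kcal/mol between the minima at the two ends of the path, in enthalpy at B3LYP-D3(BJ)/def2-TZVP//B3LYP-D3(BJ)/def2-SVP in the gas phase.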